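Exam question: in the step `Brc1ccc([C:8]#[N+:6][CH-:7][C:4]2=[C:1]([CH3:9])CCC2)cc1>>Brc1ccc(/[CH:8]=[N:6]/[CH:7]=[C:4]2/CCC[C:1]2=[CH2:9])cc1`, which bonds change, how far have they come at the transition state, and how high is the barrier?

The bond H9-C8 has to form and the bond H9-C9 has to break. As drawn, from left to right, this step is a [1,6] shift of hydrogen from a methyl group, cis to the dipole on the far carbon of the vinyl group, to the nitrile carbon of a C-vinyl nitrile ylide, giving a 2-azatriene. The reactant holds a five-membered carbon ring. The methyl carbon C9 stands on C1, C1 is double-bonded to C4, and C4 carries C7. C7 bears a formal negative charge and is joined to N6, which bears a formal positive charge and is triple-bonded to C8. The bromophenyl group sits on C8. As drawn, C9-C1 rises to a double bond, C4-C7 rises to a double bond, C1-C4 drops to a single bond, and N6-C8 drops to a double bond.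

Where does H9 stand between its two carbons? The end points of the path carry H9-C9 at 1.10 Å at the reactant end of the path and H9-C8 at 1.11 Å at the product end of the path. The saddle point shows H9-C8 at 1.43 Å and H9-C9 at 1.31 Å at the transition state.

How far has each of these bonds changed? For this question, by bond order is meant the Wiberg bond order in the IAO basis, by charge the IAO charge, at B3LYP-D3(BJ)/def2-SVP. H9-C8 has made 43% of its change in bond order at the transition state, and H9-C9 has made 44% of its change in bond order. At the transition state, H9-C9 and H9-C8 are about equally far along. The calculation finds a synchronicity of 0.98 at the transition state.

What do the carbon chain and its nitrogen do meanwhile? The optimised structure has a C9-C1 bond order of 1.25 at the transition state and a C4-C7 bond order of 1.27. The same structure carries a C1-C4 bond order of 1.49 and a C7-N6 bond order of 1.44.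

What charge does the travelling hydrogen carry? The calculation places 0.13 e on H9 at the reactant end of the path and 0.12 e on H9 at the transition state. The receiving carbon has -0.08 e on C8 at the reactant end of the path and 0.00 e on C8 at the transition state.

Where between reactant and product does this structure lie? The transition state is central, and along the path the bonds change in one stage.

How high is the step, and where does it end? Here the level is ωB97M-V/def2-TZVP//B3LYP-D3(BJ)/def2-SVP in the gas phase, energies are told in electronic energy and a barrier is measured from the reactant at its lowest located minimum, save where something else is named. The climb comes out as a barrier that comes to 17.6 kcal/mol in electronic energy above the reactant at its lowest located minimum at ωB97M-V/def2-TZVP//B3LYP-D3(BJ)/def2-SVP in the gas phase. The step closes, in the calculation, with a -24.8 kcal/mol reaction energy in electronic energy between the reactant and the product, each at its lowest located minimum at ωB97M-V/def2-TZVP//B3LYP-D3(BJ)/def2-SVP in the gas phase.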